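Study notes on one step, as drawn: `Clc1ccccc1[N:6]=[N+:1]=[N-:3].N#CC[CH:2]=[CH2:4]>>N#CC[C@@H:2]1[N:6](c2ccccc2Cl)[N:1]=[N:3][CH2:4]1`.

At first sight the forecaster judged that neither molecule was strongly activated. The step drawn here, read from left to right, is a 1,3-dipolar cycloaddition of an azide to an alkene. Partner A is `[N-:3]=[N+:1]=[N:6]c1ccccc1Cl`, which bears N1, N3 and N6, and partner B is `[CH2:4]=[CH:2]CC#N`, which bears C2 and C4.

Reading the structures: the ring of partner A carries chlorine on the carbon next to the one bound to N6. N6 is the azide nitrogen attached to that ring, N1 is the central nitrogen with the formal positive charge, and N3 is the terminal nitrogen with the formal negative charge. In partner B a methylene bridge links the double bond to the cyano group. C2 is the internal alkene carbon bearing that chain, and C4 is the terminal methylene end. Two bonds form, N6-C2 and N3-C4. The product is a five-membered ring of N6, N1, N3, C4 and C2: `N#CC[C@H:2]1[CH2:4][N:3]=[N:1][N:6]1c1ccccc1Cl`. In that ring N6-N1 drops to a single bond, and C2-C4 drops to a single bond as well. The chlorine-bearing ring stays on N6 and the cyanomethyl group stays on C2.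

The forecaster reasoned that the cyano group would act only inductively from its place one carbon off the double bond. It reasoned that this pull would make the alkene a slightly better partner for the terminal nitrogen, mistaking that atom for the nucleophilic end, which in an azide is the substituted nitrogen, here N6. On the same mistaken picture, it also reasoned that the chlorine-bearing ring would make the azide a slightly better electrophile at N6, though the electrophilic end is really N3. The forecaster concluded that the barrier should be typical of an azide with an unactivated alkene. The forecaster pictured a concerted but asynchronous transition state. The forecaster expected N3-C4 to be the more advanced bond, with what it mistook for the more nucleophilic nitrogen reaching the unhindered terminal carbon. It expected N6-C2 to be the longer bond, hindered by the aryl ring and the cyanomethyl group. The forecaster argued that trading pi bonds for two sigma bonds in a ring should be strongly exothermic. It concluded that the transition state should be early.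

Now the calculation. Energies are given in electronic energy at ωB97M-V/def2-TZVP//B3LYP-D3(BJ)/def2-SVP in the gas phase and a barrier is counted from the complex of the two partners, unless something else is named. The path runs in one stage. Level after level on the same structures (the saddle point and the minima on both sides, from B3LYP-D3(BJ)/def2-SVP), the barrier in electronic energy above the complex of the two partners in the gas phase reads 20.2 kcal/mol at B3LYP-D3(BJ)/def2-SVP, 19.4 kcal/mol at PBE0-D3(BJ)/def2-SVP, 20.6 kcal/mol at PBE0-D3(BJ)/def2-TZVP, 26.2 kcal/mol at ωB97X-D/def2-TZVP and 24.3 kcal/mol at ωB97M-V/def2-TZVP. The blind forecast of 20.0 kcal/mol for the barrier in electronic energy above the complex of the two partners at ωB97M-V/def2-TZVP//B3LYP-D3(BJ)/def2-SVP in the gas phase was 4.3 kcal/mol too low.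

For the step as a whole the calculation has a reaction energy of -21.6 kcal/mol between the minima at the two ends of the path, in electronic energy at ωB97M-V/def2-TZVP//B3LYP-D3(BJ)/def2-SVP in the gas phase. As a solvent check, going from the gas phase to the SMD (solvation model based on density) continuum model of acetonitrile at B3LYP-D3(BJ)/def2-SVP, in electronic energy, lowers the barrier, counted from the separated molecules, by 1.4 kcal/mol. In a second check, going from the gas phase to the SMD (solvation model based on density) continuum model of toluene at B3LYP-D3(BJ)/def2-SVP, in electronic energy, moves the barrier, counted from the separated molecules, by 0.5 kcal/mol: the two values count as about the same.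

The geometry of the saddle point comes next, beginning at the internal carbon: the optimised structure has N6-C2 measuring 2.15 Å at the transition state. The forecast of 2.35 Å for N6-C2 was 0.20 Å too long. At the terminal carbon the same structure has N3-C4 measuring 2.06 Å. The forecast of 2.15 Å for N3-C4 was 0.09 Å too long, which counts as a hit. The product minimum has N6-C2 measuring 1.46 Å at the product end of the path and N3-C4 measuring 1.48 Å.

On the frontier orbitals, the gap from the HOMO of partner A to the LUMO of partner B at B3LYP-D3(BJ)/def2-SVP, 6.2 eV, is smaller than the gap from the HOMO of partner B to the LUMO of partner A at B3LYP-D3(BJ)/def2-SVP, 6.5 eV. For what comes now, the charges are IAO charges and the bond orders are of Wiberg's kind, in the IAO basis, at B3LYP-D3(BJ)/def2-SVP. Between the partners, partner A has taken up 0.06 e of charge at the transition state, and partner B has given up 0.06 e of charge at the transition state.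

Next the bond orders. The saddle point carries a bond order of 0.32 for N6-C2 at the transition state and a bond order of 0.42 for N3-C4. Among the bonds of the two partners it has a bond order of 1.36 for N6-N1, a bond order of 1.51 for C2-C4 and a bond order of 2.09 for N3-N1. N6-C2 has covered 34% of the way to its product bond order, and N3-C4 has covered 42% of the way to its product bond order. The two forming bonds have made 38% of their change in bond order on average. The blind forecast that the transition state would be early holds: this is an early transition state.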